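`COC(=O)[C:9]#[N+:4][N-:3]C.CO[C:8]#[CH:1]`

The ring of reacting atoms at the saddle point holds five atoms, C9, N4, N3, C8 and C1, and they come from the two molecules on the left of `COC(=O)[C:9]#[N+:4][N-:3]C.CO[C:8]#[CH:1]>>COC(=O)[c:9]1[n:4][n:3](C)[c:8](OC)[cH:1]1`. As drawn, from left to right, this step is a 1,3-dipolar cycloaddition of a nitrile imine to an alkyne.

What is each molecule? The nitrile imine `COC(=O)[C:9]#[N+:4][N-:3]C` brings a chain of three reacting atoms. C9 is joined to N4 by a triple bond, and N4 is joined to N3 by a single bond. N4 carries the formal positive charge and N3 the formal negative charge. The alkyne `CO[C:8]#[CH:1]` brings two reacting atoms, C8 and C1, joined by a triple bond. The product `COC(=O)[c:9]1[n:4][n:3](C)[c:8](OC)[cH:1]1` is a pyrazole, and it carries no formal charge as drawn.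

What sits on the reacting atoms? C9 bears a methyl ester group, attached through the carbonyl carbon of the ester. N3 bears a methyl group. N4 has no group of its own, and its two bonds go to C9 and N3. On the alkyne, C8 bears a methoxy group, attached through its oxygen, and C1 bears one hydrogen, which makes it the terminal carbon.

Which new bonds appear? There are two. C9-C1 forms between the ester-bearing carbon and the hydrogen-bearing carbon. N3-C8 forms between the methyl-bearing nitrogen and the methoxy-bearing carbon. Each new bond joins an end of the nitrile imine to a carbon of the alkyne. As drawn, no bond breaks outright and no atom leaves.

What becomes of the bonds that were there already? C9-N4 and C1-C8 are drawn as triple bonds in the two reactants, and both stand as bonds of the pyrazole ring in the product. N4-N3 links two charged atoms in the nitrile imine and two uncharged ring atoms in the product.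

Which neighbours does the product have at these atoms? The ester group stands on C9, next to N4 and C1. The methoxy group stands on C8, next to the methyl-bearing N3. C1 lies between C9 and C8 and keeps its hydrogen.

Where on the path from the two molecules to the pyrazole does the saddle point lie?

At B3LYP-D3(BJ)/def2-SVP in the gas phase: electronic energies, counted from the complex of the two partners; a bond's progress is the share made of its change in Wiberg bond order between the path's two ends. The barrier comes to 7.3 kcal/mol, the reaction energy to -114.0 kcal/mol. At the saddle point C9-C1 measures 2.20 Å (bond order 0.24) and N3-C8 measures 3.26 Å (bond order 0.05).

At the saddle point the two forming bonds have come 12% of their way on the mean; its class, 149 steps computed alike, has a median of 15%, with eight of ten from 13% to 17%: this step lies at the lower edge of that span. Of these steps the half with a reaction energy of -107.9 kcal/mol or under has its saddle points at a median of 14%, the other half at 16%: in this class the two halves do not part clearly; this step is of the more downhill half. Beside two other classes computed alike, from the most downhill on, each with its median reaction energy and the median of how far the bonds have come at its saddle points: this step's class, 149 steps: -107.9 kcal/mol, 15%; a 1,3-dipolar cycloaddition of a nitrone to an alkene, 415 steps: -20.9 kcal/mol, 39%; a Chugaev elimination, 42 steps: +2.6 kcal/mol, 45%.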